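`Cc1ccc([C@@:2]2(C)[CH2:6][CH:7]=[N:5]2)cc1>>Cc1ccc(/[C:2](C)=[N:5]/[CH:7]=[CH2:6])cc1`

`C[C@@:2]1(c2ccncc2)[CH2:6][CH:7]=[N:5]1>>C/[C:2](c1ccncc1)=[N:5]\[CH:7]=[CH2:6]`

Taken from left to right as drawn, the one reaction is a four-electron ring opening of a 1-azetine and so is the other.

In the 4-methylphenyl member and the 4-pyridyl member alike, the left-hand side is a four-membered ring of C2, C6, C7 and N5, with a double bond between C7 and N5 and a methyl group on C2. The right-hand side of each is an open chain: C6 is a methylene end bonded to C7, C7 is bonded to N5, and N5 is bonded to C2, which carries the methyl group. C2-C6 breaks, and that opens the ring. C6-C7 rises to a double bond. N5-C2 rises to a double bond. C7-N5 drops to a single bond.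

The one group that is changed is the second substituent on C2. In the 4-methylphenyl member it is a six-membered carbon ring with a further methyl group on the ring carbon opposite the one attached to C2. In the 4-pyridyl member a ring nitrogen stands at that opposite position of the six-membered ring. On both sides of each reaction this group is bonded directly to C2, an atom whose bonds change. The opposite position that tells the two members apart lies within the group, on none of the atoms C2, C6, C7 or N5.

Neither the kind of energy nor the level changes: each number is an electronic reaction energy at B3LYP-D3(BJ)/def2-SVP; which member has the lower, that is the more negative, reaction energy is said only for differences above 1.0 kcal/mol; the four numbers rest on the structures optimised in the gas phase; right-hand side less left-hand side, taken between the reactant and the product, each at its lowest located minimum: that is either member's reaction energy.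

The 4-methylphenyl member's reaction energy in the gas phase amounts to -12.8 kcal/mol, the 4-pyridyl member's to -11.7 kcal/mol; the two differ by 1.1 kcal/mol, with the 4-methylphenyl member the lower.

In a conductor-like polarizable continuum model of toluene the 4-methylphenyl member shows a reaction energy of -12.6 kcal/mol, the 4-pyridyl member one of -11.3 kcal/mol; the two differ by 1.3 kcal/mol, with the 4-methylphenyl member the lower.

Subtracting the 4-methylphenyl member's reaction energy from the 4-pyridyl member's gives the energy of a formal exchange: the 4-pyridyl member's reaction forwards, the 4-methylphenyl member's backwards.

From the gas phase to the conductor-like model of toluene, +0.2 kcal/mol is the shift of the 4-methylphenyl member's reaction energy and +0.4 kcal/mol that of the 4-pyridyl member's; that takes the difference from +1.1 kcal/mol to +1.3 kcal/mol: a change of 0.2 kcal/mol.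

From 264 reactions of this class 313 pairs were formed and counted: one reaction energy shifts by 0.5 kcal/mol and a pair's difference by 0.2 kcal/mol (median sizes); in eight pairs out of ten the difference changes by 0.5 kcal/mol at most; for the 232 pairs that can be ranked in the gas phase, the ranking in the conductor-like model of toluene is the same in 225, reversed in none and too close to call in 7; this pair is part of that count.

Looking ahead to the next pair of this class, take the difference as it stands in the gas phase and use that value in the conductor-like model of toluene: eight pairs out of ten stay within 0.5 kcal/mol; of the 232 ranked pairs the ranking survives in 225; the 0.2 kcal/mol of a difference compares with 0.5 kcal/mol for a reaction energy on its own: at least double; the counts compare one setting with the other and give no verdict on the continuum model.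

Carried over unchanged, this pair's difference would be off by 0.2 kcal/mol, within the 0.5 kcal/mol allowed; in the gas phase as in the conductor-like model of toluene, the lower reaction energy belongs to the 4-methylphenyl member.

How often such an estimate holds was counted on some computed cases of the class; for further cases it may hold less often.

With the geometries unchanged, a better level, ωB97M-V/def2-TZVP, gives gas-phase reaction energies of -5.7 kcal/mol for the 4-methylphenyl member and -4.7 kcal/mol for the 4-pyridyl member.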